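The groups next to the metal open this answer, and they stand in the step itself: `O=C(CCl)NC1=CC(=O)c2ccc([CH:3]=[O:1])nc2C1=O.[MnH:7]<-1<-2(<-[NH:5](CC[P]1(C)C)CC[P:4]2(C)C)(<-[C-]#[O+])<-[C-]#[O+]>>[Mn+:7]<-1<-2(<-[C-]#[O+])(<-[C-]#[O+])<-[NH:5](CC[P]2(C)C)CC[P:4]1(C)C.O=C(CCl)NC1=CC(=O)c2ccc([CH2:3][O-:1])nc2C1=O`. The ligands on Mn7 at the start include two carbon monoxide ligands and an amine pincer with two dimethylphosphino arms. The pincer holds the metal through its central nitrogen N5 and through its phosphorus atoms, of which P4 carries a label, and an ethylene bridge joins each phosphorus to N5. Mn7 also carries the hydride H7, and N5 carries the hydrogen H5. The origin of the coordinates and energies is OrbMol v2 (a neural network potential). At the start the two molecules form one complex. The organic partner is a pyridine ring fused to a quinone ring. The quinone ring bears a chloroacetamide group, and the pyridine ring bears an aldehyde, made up of the carbon C3 and the oxygen O1, on the ring carbon next to the ring nitrogen.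

The change drawn is a hydride transfer from manganese to a carbonyl carbon, which gives an ion pair. In the drawing C3-H7 forms while Mn7-H7 breaks. In the final form of the drawing, C3 carries the former H7 and O1 has a negative charge, while Mn7 has a positive charge and keeps its carbonyl ligands and its pincer. The complex was taken as a singlet throughout.

The drawing leaves several matters open. Where does H7 stand between Mn7 and C3 at the top of the passage? Is O1 still a carbonyl oxygen at that moment? Does the pincer stay on the metal? What does H5 do while the hydride moves? Does the hydride leave the metal entirely? How much energy does the passage cost, and how much does the whole step release?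

The geometry answers these in turn. Mn7-H7 is 1.65 Å in the transition structure, and C3-H7 stands at 1.69 Å at the transition state. At the saddle point the angle Mn7-H7-C3 comes to 146°. On the aldehyde side, O1-C3 stands at 1.23 Å in the transition state, and at the saddle point O1···H5 measures 2.04 Å. For the pincer, Mn7-N5 is 2.15 Å in the transition structure, and at the saddle point Mn7-P4 measures 2.24 Å. N5-H5 is 1.02 Å in the transition state. H5 stays on N5, and at the end it holds O1 in an ion pair, and its own move was not followed. Though it is not drawn, at the end H7 is still held by Mn7 as well. No bond lengths are given for the start and the end, as too few were checked.

The energies come last. OrbMol v2 aims to copy ωB97M-V/def2-TZVPD, and a small network trained at this level on similar steps corrected its electronic energies. Zero-point energy is left out of the electronic energies, while a hydrogen moves in this step. The zero is the starting minimum, with gas-phase electronic energy. The path passes over a saddle point 1.0 kcal/mol above the start. Only one starting conformer and arrangement of the partners was followed. Counted from the start, the final form is 5.6 kcal/mol lower. One barrier of the step, forward or back, is near the method's error.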